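`FC(F)(F)[C:6]([CH:9]=[CH2:4])=[CH2:3].COC(=O)C[CH:8]=[O:2]`

Notes to self: one saddle point, several levels.

In the diene the trifluoromethyl group sits on C6, and the methylene end C3 is bonded directly to that carbon. C6 also carries C9, which is bonded to the other methylene end, C4. In the heterodienophile C8 is an aldehyde carbon, double-bonded to O2, and next to it stands a methylene group that leads to the ester group. The reaction as drawn: `FC(F)(F)[C:6]([CH:9]=[CH2:4])=[CH2:3].COC(=O)C[CH:8]=[O:2]>>COC(=O)C[C@@H:8]1[CH2:3][C:6](C(F)(F)F)=[CH:9][CH2:4][O:2]1`

Reading across to the product, C3-C8 forms and C4-O2 forms, so two bonds form and a ring closes through O2. The drawn ring holds C8, C3, C6, C9, C4 and O2. C6-C9 gains double-bond character, while C3-C6, C9-C4 and C8-O2 each drop to a single bond.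

As drawn, from left to right, this step is a hetero-Diels-Alder reaction of a diene with a heterodienophile.

The saddle point and the minima on both sides were optimised at B3LYP-D3(BJ)/def2-SVP in gas phase, and every other level here is a single point on those geometries. At the saddle point the reacting atoms form a ring of six atoms, and the shape is exo.

Open questions for this step: how high is the barrier at the geometry's own level, what does each single point give, and how far does each value sit from the own-level one?

Unless something else is named, barriers are counted from the separated molecules and given in electronic energy, in the gas phase, at B3LYP-D3(BJ)/def2-SVP. For this step the calculation finds a barrier that comes to 18.8 kcal/mol above the separated molecules, in electronic energy at B3LYP-D3(BJ)/def2-SVP in the gas phase.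

Same functional, other basis set: this single point gives a barrier that comes to 18.1 kcal/mol above the separated molecules, in electronic energy at B3LYP-D3(BJ)/6-31G(d)//B3LYP-D3(BJ)/def2-SVP in the gas phase. Same basis set, other functional: here the computed value is a barrier that comes to 17.4 kcal/mol above the separated molecules, in electronic energy at PBE0-D3(BJ)/def2-SVP//B3LYP-D3(BJ)/def2-SVP in the gas phase. The remaining single point swaps both and has a barrier that comes to 23.9 kcal/mol above the separated molecules, in electronic energy at M06-2X/6-311+G(d,p)//B3LYP-D3(BJ)/def2-SVP in the gas phase.

Now the reaction energies, with the levels in the same order. The geometry's own level has a -32.5 kcal/mol reaction energy between the separate, relaxed molecules of the two sides, in electronic energy at B3LYP-D3(BJ)/def2-SVP in the gas phase. The basis-set swap brings a -31.9 kcal/mol reaction energy between the separate, relaxed molecules of the two sides, in electronic energy at B3LYP-D3(BJ)/6-31G(d)//B3LYP-D3(BJ)/def2-SVP in the gas phase. The functional swap brings a -41.0 kcal/mol reaction energy between the separate, relaxed molecules of the two sides, in electronic energy at PBE0-D3(BJ)/def2-SVP//B3LYP-D3(BJ)/def2-SVP in the gas phase. The remaining single point has a -33.1 kcal/mol reaction energy between the separate, relaxed molecules of the two sides, in electronic energy at M06-2X/6-311+G(d,p)//B3LYP-D3(BJ)/def2-SVP in the gas phase.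

Now the shifts in the barrier against the geometry's own level, again in that order. For the basis-set swap, going from B3LYP-D3(BJ)/def2-SVP to B3LYP-D3(BJ)/6-31G(d)//B3LYP-D3(BJ)/def2-SVP, in electronic energy in the gas phase, moves the barrier, counted from the separated molecules, by 0.7 kcal/mol: the two values count as about the same. For the functional swap, going from B3LYP-D3(BJ)/def2-SVP to PBE0-D3(BJ)/def2-SVP//B3LYP-D3(BJ)/def2-SVP, in electronic energy in the gas phase, lowers the barrier, counted from the separated molecules, by 1.4 kcal/mol. For the remaining single point, going from B3LYP-D3(BJ)/def2-SVP to M06-2X/6-311+G(d,p)//B3LYP-D3(BJ)/def2-SVP, in electronic energy in the gas phase, raises the barrier, counted from the separated molecules, by 5.1 kcal/mol.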